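`C[N@+:5](c1ccc(F)cc1)([CH2:2][C:8]#[CH:9])[O-:3]`

Four different groups sit on the nitrogen N5 of the starting material, on the left of this drawing: `C[N@+:5](c1ccc(F)cc1)([CH2:2][C:8]#[CH:9])[O-:3]>>C[N:5](c1ccc(F)cc1)[O:3][CH:9]=[C:8]=[CH2:2]`. As drawn, from left to right, this step is a [2,3] shift of propargylamine N-oxides to O-allenyl hydroxylamines.

N5 bears a methyl, a para-fluorophenyl, the oxygen O3 and the methylene carbon C2. N5 carries a formal plus charge and O3 a formal minus charge, on neighbouring atoms. N5 is drawn as a stereocentre. C2 has two hydrogens and is joined to C8, and C8 is triply bonded to C9, the alkyne end, which has one hydrogen. The fluorine stands para to N5 on the aryl ring. O3 and C9 have no bond in the starting material; the chain between them runs through N5, C2 and C8.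

In this step C2-N5 breaks and C9-O3 forms. C8-C2 rises to a double bond, and C9-C8 drops from a triple to a double bond. That gives an allene with C8 at its centre, C2 as its methylene end and C9 bonded to O3. O3 now has two single bonds, to N5 and C9. N5 has three partners in the product, with no formal charge and no stereocentre drawn.

The level is B3LYP-D3(BJ)/def2-SVP throughout, and the kind of energy is electronic; barriers are heights above the reactant at its lowest located minimum; no structure was relaxed in a solvent model: each such model acts on the gas-phase geometries as they are. This step's barrier is 12.9 kcal/mol in the gas phase and 15.0 kcal/mol in a conductor-like polarizable continuum model of acetonitrile; that makes a shift of +2.1 kcal/mol. Looking at all 36 counted steps of this class, the barrier shifts by a median of +2.7 kcal/mol, in eight of ten steps by +1.8 kcal/mol to +4.4 kcal/mol; this step is one of the counted; it lies within that span. When a further step of the class is taken up, the class's rule gives that step's barrier in the conductor-like model of acetonitrile as the one in the gas phase plus 2.7 kcal/mol; the margin that goes with the estimate is 1.7 kcal/mol, the farthest that the span runs from its median; the margin takes up the spread of the shift: how near a continuum model comes to a real solvent is another matter; more than half of the median shift is margin here (1.7 kcal/mol of 2.7 kcal/mol): the direction carries to a further step, the size much less so. With this step's own numbers the rule reads 12.9 kcal/mol plus 2.7 kcal/mol, or 15.6 kcal/mol; computed in the conductor-like model of acetonitrile, the barrier is 15.0 kcal/mol, and that leaves 0.6 kcal/mol, inside the margin; with nothing added the gap would be 2.1 kcal/mol. B3LYP-D3(BJ)/def2-SVP puts this step's gas-phase barrier too low: on the same geometries ωB97M-V/def2-TZVP gives 23.1 kcal/mol.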